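On seeing `CC(C)C[C:6]1=[C:4](C#N)[C@@H:5]2O[C@H:1]1[CH:3]=[CH:2]2>>CC(C)C[C:6]#[C:4]C#N.o1[cH:5][cH:2][cH:3][cH:1]1`, the forecaster reasoned that the oxygen-bridged ring would come apart to give a furan. As drawn, from left to right, this step is a retro-Diels-Alder loss of an alkyne from a 7-oxanorbornadiene to a furan.

Start with what the drawing itself shows. C1 and C5 are the two bridgeheads, and the ring oxygen joins them. C1 is bonded to C3 and C6, and C5 is bonded to C2 and C4. C2 and C3 share one double bond, and C4 and C6 share the other. C6 carries an isobutyl chain and C4 carries a cyano group, so the two ends of that second double bond are different. To reach the products, C5-C4 and C1-C6 break, C5-C2 and C3-C1 gain double-bond character, C2-C3 drops to a single bond, and C6-C4 rises to a triple bond. The furan ring holds C1, C2, C3, C5 and the oxygen, and the alkyne fragment carries the isobutyl chain at C6 and the cyano group at C4.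

The forecaster reasoned that two gains would pay for the break: the oxygen ring would become a furan, and the old double bond would become a triple bond conjugated with the cyano group. It reasoned that the isobutyl chain would donate and the cyano group would accept, so the two breaking bonds should stretch unequally. The forecaster expected C5-C4 to be the longer bond at the saddle point and C1-C6 the shorter. Both bonds should stretch past a normal single bond, yet both should keep a bonding contact. On the energy, the forecaster thought that the bridged skeleton and the new furan should ease the split, compared with a split that gives a simple diene. The forecaster pictured the alkyne as a very good partner for the way back, and it reasoned that the reverse addition should be easy. The forecaster concluded with a single figure for the barrier. The forecaster pictured the transition state as central, with the breaking bonds stretched part of the way and the furan and triple bond partly developed.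

Now to the calculation, and to the geometry of the saddle point. The optimised saddle point has a single imaginary frequency of 461i cm-1. Of the stretching of the two breaking bonds in the imaginary mode, C1-C6 makes up 64%. Bond by bond, the lengths come next. For the bond on the cyano side, the reactant has C5-C4 measuring 1.57 Å at the reactant end of the path, and the saddle point has C5-C4 measuring 2.31 Å at the transition state. The forecast of 2.32 Å for C5-C4 came out 0.01 Å too long, which counts as a hit. On the isobutyl side, the same two points give C1-C6 measuring 1.56 Å at the reactant end of the path and C1-C6 measuring 2.00 Å at the transition state. The forecast of 2.12 Å for C1-C6 came out 0.12 Å too long, which counts as a hit.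

A chemist also wants to know how much bonding remains across each gap. The bond orders are of Wiberg's kind, in the IAO basis and the charges are IAO charges, at B3LYP-D3(BJ)/def2-SVP. Across the two gaps the saddle point holds C5-C4 with a bond order of 0.30 at the transition state and C1-C6 with a bond order of 0.47. Inside the ring that becomes the furan, the calculation has C5-C2 with a bond order of 1.33, C3-C1 with a bond order of 1.26 and C2-C3 with a bond order of 1.55. The alkyne fragment has C6-C4 with a bond order of 2.19. How far has each breaking bond come? C5-C4 has made 68% of its change in bond order, and C1-C6 has made 51% of its change in bond order. The two breaking bonds have made 59% of their change in bond order on average. At the transition state, C5-C4 is further along than C1-C6. Along the path the bonds change in one stage. As for the position of the saddle point on the path, the blind forecast that the transition state would be central holds: the saddle point is central.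

That leaves the energy of the step. Barriers are counted from the minimum at the reactant end of the path; unless something else is named they are given in electronic energy, in the gas phase, at ωB97M-V/def2-TZVP//B3LYP-D3(BJ)/def2-SVP. For the whole step the calculation has a reaction energy in electronic energy between the minima at the two ends of the path at ωB97M-V/def2-TZVP//B3LYP-D3(BJ)/def2-SVP in the gas phase that comes to 11.9 kcal/mol. A chemist choosing a solvent asks about the medium next. Going from the gas phase to the SMD (solvation model based on density) continuum model of acetonitrile at B3LYP-D3(BJ)/def2-SVP, in electronic energy, moves the barrier, counted from the reactant at its lowest located minimum, by 0.1 kcal/mol, which counts as about the same. Going from the gas phase to the SMD (solvation model based on density) continuum model of toluene at B3LYP-D3(BJ)/def2-SVP, in electronic energy, moves the barrier, counted from the reactant at its lowest located minimum, by 0.1 kcal/mol, which counts as about the same. Five methods give a height for the same saddle point. On the geometries optimised at B3LYP-D3(BJ)/def2-SVP, the saddle point's and those of the minima on both sides, the barrier in electronic energy above the minimum at the reactant end of the path in the gas phase comes to 31.1 kcal/mol at B3LYP-D3(BJ)/def2-SVP, 34.9 kcal/mol at M06-2X/6-311+G(d,p), 36.1 kcal/mol at M06-2X/6-31G(d), 34.3 kcal/mol at M06-2X/def2-TZVP and 38.7 kcal/mol at ωB97M-V/def2-TZVP. The blind forecast of 31.0 kcal/mol for the barrier in electronic energy above the minimum at the reactant end of the path at ωB97M-V/def2-TZVP//B3LYP-D3(BJ)/def2-SVP in the gas phase came out 7.7 kcal/mol too low.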